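`Cc1cccc[c:2]1[O:9][C:1](C)=[S:5]`

C2-S5 has to be made and C2-O9 has to be broken in `Cc1cccc[c:2]1[O:9][C:1](C)=[S:5]>>Cc1cccc[c:2]1[S:5][C:1](C)=[O:9]`. The step drawn here, read from left to right, is a 1,3 shift of an aryl group from oxygen to sulfur in O-aryl thiono compounds.

What is the starting molecule? It is `C[C:1](=[S:5])[O:9][c:2]1ccccc1C`, a benzene ring with an oxygen substituent on C2 and a methyl group on the ring carbon next to C2. That oxygen is O9, which links the ring to the thiocarbonyl carbon C1.

What sits at the reacting atoms? C2 has two ring neighbours: one bears the methyl group, the other a hydrogen. O9 has two single bonds, to C2 and to C1. C1 carries a methyl group of its own, a single bond to O9 and a double bond to S5. S5 is bonded to C1 alone.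

What is new in the product? In `C[C:1](=[O:9])[S:5][c:2]1ccccc1C`, S5 bridges C1 and C2, O9-C1 rises to a double bond, and C1-S5 drops to a single bond. O9 now bears C1 alone, and C2 bears S5 in place of O9.

Geometries from B3LYP-D3(BJ)/def2-SVP; on them electronic energies in the gas phase, barriers from the reactant at its lowest located minimum. Between B3LYP-D3(BJ)/def2-SVP and B3LYP-D3(BJ)/def2-TZVP this step's barrier moves by -1.9 kcal/mol: from 41.9 kcal/mol to 40.0 kcal/mol. Eight of ten of the 253 steps of its class computed alike show a move between -2.5 kcal/mol and -1.9 kcal/mol, with a median of -2.3 kcal/mol: this step lies at the upper edge of that span. The B3LYP-D3(BJ)/def2-TZVP barrier of a next step computed alike is estimated from its B3LYP-D3(BJ)/def2-SVP barrier by adding the class's median, and 0.4 kcal/mol is the allowance: no fewer than eight of ten counted steps lay within the allowance. Taken as it is, this step's barrier at B3LYP-D3(BJ)/def2-SVP misses the one at B3LYP-D3(BJ)/def2-TZVP by 1.9 kcal/mol; once the median is added the distance is 0.4 kcal/mol (the sum: 39.6 kcal/mol): within the allowance. This step belongs to the 253 steps counted.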